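Exam question: how does the step `COC[NH2+:4][BH3-:6].FC(F)[C:1](c1ccco1)=[O:8]>>COC[NH:4][BH2:6].FC(F)[C@@H:1](c1ccco1)[OH:8]` run from its reactant end to its product end?

Answer: start from the two structures as drawn. The first partner is `COC[NH2+:4][BH3-:6]`. N4 carries a positive formal charge and holds H4, a second hydrogen, B6 and a methoxymethyl group. B6 carries a negative formal charge and holds H6 and two other hydrogens. The second partner is `FC(F)[C:1](c1ccco1)=[O:8]`. C1 is double-bonded to O8 and also holds a difluoromethyl group and a furan ring, joined through a ring carbon next to the ring oxygen.

As drawn, from left to right, this step is a transfer of two hydrogens from an amine borane to a carbonyl group.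

In the drawn products, H4 has moved from N4 to O8, and H6 has moved from B6 to C1. So H4-O8 and H6-C1 form, while H4-N4 and B6-H6 break, and C1-O8 drops to a single bond. N4 and B6 stay joined in `[BH2:6][NH:4]COC`. In `[OH:8][C@H:1](c1ccco1)C(F)F`, C1 bears the former H6, O8, the difluoromethyl group and the furan ring, and O8 bears the former H4. The drawing leaves the path itself open.

Where does the transition state lie? The transition state lies at 38% of the stretch of the path in which the bonds change. The path runs in one stage.

Energies come next, and unless something else is named, barriers are counted from the complex of the two partners and given in electronic energy, in the gas phase, at B3LYP-D3(BJ)/def2-SVP. How high is this transition state? The calculation finds an 11.6 kcal/mol barrier in electronic energy above the complex of the two partners at B3LYP-D3(BJ)/def2-SVP in the gas phase. Beside it stands a 14.6 kcal/mol barrier in electronic energy above the complex of the two partners at ωB97M-V/def2-TZVP//B3LYP-D3(BJ)/def2-SVP in the gas phase.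

Now for the bonds themselves. By bond order is meant the Wiberg bond order in the IAO basis, by charge the IAO charge. How far have the four forming and breaking bonds come at the transition state? At the transition state the four forming and breaking bonds stand, on average, at 40% of their change in bond order; under 40% counts as early and over 60% as late, so it is central; the per cent of the stretch measures something else, the place on the way. Which has come further there, H6-C1 or H4-N4? H6-C1 is further along than H4-N4 at the transition state. And B6-H6 against H4-N4? At the transition state, B6-H6 is further along than H4-N4. Do H4-O8 and H4-N4, the two bonds at H4, change together or one after the other? Along the path H4-O8 and H4-N4 change together.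

Next, H4 and H6 are the atoms to look at. Once 50% of the stretch of the path in which the bonds change lies behind, the electronic energy at B3LYP-D3(BJ)/def2-SVP in the gas phase has come to 4.7 kcal/mol above the complex of the two partners; H4-O8 measures 1.03 Å (bond order 0.64), H6-C1 measures 1.17 Å (0.70), H4-N4 measures 1.48 Å (0.24), B6-H6 measures 1.56 Å (0.21). Then look at H6-C1 and H4-O8 again. Once 98% of that stretch lies behind, the energy has come to -6.7 kcal/mol; H4-O8 measures 0.98 Å (bond order 0.80), H6-C1 measures 1.11 Å (0.85), H4-N4 measures 1.99 Å (0.07), B6-H6 measures 1.93 Å (0.06).

The path goes on beyond the point at 98% of that stretch: the energy there is still 7.7 kcal/mol above the minimum at the product end of the path. The calculation assigns the step a reaction energy of -14.4 kcal/mol in electronic energy between the minima at the two ends of the path at B3LYP-D3(BJ)/def2-SVP in the gas phase.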